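`O=[C:2]=[CH:7]Cl.FC(F)(F)[CH:5]=[O:1]`

The question is what replacing chlorine by fluorine on C7 does to the barrier and the transition state when a halogenated ketene closes a ring with trifluoroacetaldehyde. In the chloro member the ketene `O=[C:2]=[CH:7]Cl` meets the aldehyde `[O:1]=[CH:5]C(F)(F)F`, and in the fluoro member the ketene is `O=[C:2]=[CH:7]F`. The halogen is the one difference between the two reactions. It sits directly on C7, an atom that gains a bond in the reaction. C7 is joined to C2, which bears the ketene oxygen and gains a bond as well. On the aldehyde, the trifluoromethyl group sits on C5, the carbon joined to O1. C7-C5 forms and C2-O1 forms, while C7-C2 drops to a single bond and C5-O1 drops to a single bond. Both products, `O=C1O[C@H](C(F)(F)F)[C@H]1Cl` and `O=C1O[C@@H](C(F)(F)F)[C@@H]1F`, hold a four-membered ring.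

The forecaster reasoned that fluorine would pull harder on C2 and leave it more receptive to the lone pair of O1. It reasoned that fluorine on the end carbon of the cumulene would raise the energy of the free ketene, and it expected relief as C7 turned tetrahedral in the transition state. The forecaster thought that chlorine should cost a little more beside the trifluoromethyl group on C5. The forecaster expected the fluoro member to have the lower barrier, and it guessed a margin for the gap between the two.

Barriers are counted from the separated molecules; unless something else is named they are given in electronic energy, in the gas phase, at ωB97M-V/def2-TZVP//B3LYP-D3(BJ)/def2-SVP. The blind forecast that the fluoro member would have the lower barrier holds: the barrier in electronic energy above the separated molecules at ωB97M-V/def2-TZVP//B3LYP-D3(BJ)/def2-SVP in the gas phase for the chloro member, 16.1 kcal/mol, is higher than that for the fluoro member, 11.1 kcal/mol. The blind forecast of 2.0 kcal/mol for the gap by which the fluoro member would lie below the other, both barriers taken in electronic energy above the separated molecules at ωB97M-V/def2-TZVP//B3LYP-D3(BJ)/def2-SVP in the gas phase, came out 3.0 kcal/mol too small. Set side by side, the barrier in electronic energy above the separated molecules at ωB97M-V/def2-TZVP//B3LYP-D3(BJ)/def2-SVP in the gas phase of the chloro member lies 5.0 kcal/mol above that of the fluoro member.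

Now the transition states of the two members. Bond orders are Wiberg bond orders in the IAO basis and charges are IAO charges, at B3LYP-D3(BJ)/def2-SVP. The halogen stands on C7. The bond to ask about next is C7-C5. The share of its change in bond order that C7-C5 has made at the transition state of the chloro member, 35%, is larger than that at the transition state of the fluoro member, 29%. Turning to C2-O1 and to C5, the two members are about the same in the share of its change in bond order that C2-O1 has made and the charge on C5, all at the transition state. The transition state is early in both members.

At C7, the atom that bears the halogen, the charge on C7 at the transition state of the fluoro member, -0.02 e, is more positive than that at the transition state of the chloro member, -0.31 e. At C2, the charge on C2 at the transition state of the chloro member, 0.48 e, is more positive than that at the transition state of the fluoro member, 0.44 e, and at O1, the charge on O1 at the transition state of the chloro member, -0.43 e, is more negative than that at the transition state of the fluoro member, -0.40 e.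

At the product end of the step, the reaction energy in electronic energy between the separate, relaxed molecules of the two sides at ωB97M-V/def2-TZVP//B3LYP-D3(BJ)/def2-SVP in the gas phase for the chloro member, -42.3 kcal/mol, is higher than that for the fluoro member, -49.3 kcal/mol. Last comes a second pair of barriers: the barrier in electronic energy above the separated molecules at B3LYP-D3(BJ)/def2-SVP in the gas phase for the fluoro member, 7.3 kcal/mol, is lower than that for the chloro member, 12.1 kcal/mol.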